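What exactly changes at the atoms in this step, and what sits on them?

Start with the groups at the reacting atoms, in the reaction as drawn: `COC(=O)[N-:4]/[N+:1](C)=[N:8]/C.C1[CH:2]=[CH:3]1>>COC(=O)[N:4]1[N:1](C)[N:8](C)[C@H:2]2C[C@@H:3]12`. The step drawn here, read from left to right, is a 1,3-dipolar cycloaddition of an azimine to an alkene. On the left stand two molecules. The azimine is an open chain of three nitrogens: N4 carries a methoxycarbonyl group and a formal negative charge, N1 in the middle carries a methyl group and a formal positive charge, and N8 carries a methyl group and is drawn double-bonded to N1. The alkene is `[CH:3]1=[CH:2]C1`, a three-membered carbon ring in which C2 and C3 each carry one hydrogen and share a double bond, with a methylene group bonded to both. On the right stands one molecule, `COC(=O)[N:4]1[C@@H:3]2C[C@@H:2]2[N:8](C)[N:1]1C`, with neither formal charge. Two bonds form: N8-C2 and N4-C3. N8-N1 drops to a single bond, and C2-C3 drops to a single bond. The new five-membered ring runs N4, N1, N8, C2, C3, and it shares C2-C3 with the three-membered ring. Each of the three nitrogens now carries three single bonds.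

One set of geometries, optimised at B3LYP-D3(BJ)/def2-SVP, serves both levels; the comparison is of electronic energies in the gas phase; a reaction energy is the difference between the separate, relaxed molecules of the two sides. This step's reaction energy is -69.4 kcal/mol at B3LYP-D3(BJ)/def2-SVP and -60.3 kcal/mol at B3LYP-D3(BJ)/def2-TZVP, a shift of +9.1 kcal/mol. Within the class, over 232 counted steps, the shift has its median at +10.0 kcal/mol; +8.5 kcal/mol to +11.5 kcal/mol holds eight of ten; this step, one of those counted, lies inside that span. Given a further step of the class, the estimate of the reaction energy at B3LYP-D3(BJ)/def2-TZVP is the value at B3LYP-D3(BJ)/def2-SVP plus 10.0 kcal/mol, usually to within 1.5 kcal/mol, that span's farthest reach from its median; it is the shift's spread that the margin measures: how near either level comes to the true value is another matter. Worked on this step, -69.4 kcal/mol plus 10.0 kcal/mol makes -59.4 kcal/mol, against -60.3 kcal/mol at B3LYP-D3(BJ)/def2-TZVP, a gap of 0.9 kcal/mol, inside the margin.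

How often such an estimate holds was counted on some computed cases of the class; for further cases it may hold less often.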